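`CC(C)C[S@@H+:2][Si-:7](C)C`

Bonds to make and break: Si7-H2 and S2-H2, read off `CC(C)C[S@@H+:2][Si-:7](C)C>>CC(C)C[S:2][SiH:7](C)C`. The step drawn here, read from left to right, is a shift of a hydrogen from sulfur to silicon in the Lewis adduct of a silylene with a single thiol molecule, the second half of the insertion into the S-H bond, computed in the gas phase. Left side: one molecule, neutral overall, with a formal plus on S2 and a formal minus on Si7. S2 bears H2 and the isobutyl group, and it is drawn with three bonds. Si7 is also drawn with three bonds, and with its formal minus charge that leaves it a lone pair in the Lewis drawing; two methyl groups sit on it. Right side: again one molecule, now a neutral silane with no formal charges anywhere, its silicon carrying a sulfur substituent. New on this side is Si7-H2, which gives Si7 four bonds. Gone from it is S2-H2, which leaves S2 with two bonds. The class is one in which one molecule becomes another; a reaction energy here is the product side's energy less the reactant side's, taken between the reactant and the product, each at its lowest located minimum; everything here is at B3LYP-D3(BJ)/def2-SVP in the gas phase, the geometries and harmonic frequencies too; free energies are for ideal gases at 298.15 K, each species at 1 atm; the entropy term of a correction is minus that temperature times the change of entropy, so a loss of entropy gives it a plus sign. For this step the calculation gives a reaction energy of -52.3 kcal/mol in electronic energy and of -51.5 kcal/mol in free energy: its correction is +0.8 kcal/mol. The entropy term alone comes to +0.3 kcal/mol: as many molecules leave as entered, and what changes is mostly vibration; the rest of the correction, +0.5 kcal/mol, is zero-point energy and thermal enthalpy. Across all classes, over 17,607 computed steps in which one molecule becomes another (none larger than 26 non-hydrogen atoms), the median correction is +0.1 kcal/mol, four in five from -1.6 kcal/mol to +3.1 kcal/mol; without a class to go by, the rule by the count of molecules gives the estimate: the electronic reaction energy itself, with a margin of 3.0 kcal/mol. +1.3 kcal/mol is the median correction of 141 counted steps of this one class; four in five of them lie from +0.5 kcal/mol to +2.2 kcal/mol; this step lies inside that range. On a further step of the class the estimate of the reaction energy in free energy is its electronic reaction energy plus 1.3 kcal/mol, with a margin of 0.9 kcal/mol, and at least four in five of the counted corrections lie that near the median; the margins told here describe the correction's spread, not the reaction energy's accuracy; this class's margin exceeds half of its median correction (0.9 kcal/mol against 1.3 kcal/mol): four in five counted steps are corrected the same way, by anything from +0.5 kcal/mol to +2.2 kcal/mol, so the class's rule gives the sign rather than the amount. On this step the rule by the count of molecules adds nothing: -52.3 kcal/mol against -51.5 kcal/mol computed, 0.8 kcal/mol apart, inside the count's margin of 3.0 kcal/mol. With the class known, -52.3 kcal/mol plus 1.3 kcal/mol comes to -51.0 kcal/mol, which leaves 0.5 kcal/mol to the computed -51.5 kcal/mol, inside the class's margin of 0.9 kcal/mol; the nearer estimate is the class's.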